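`COC[N:8]=[N+:3]=[N-:7].COC(=O)OC[C:2]#[CH:9]>>COC[n:8]1[n:3][n:7][cH:9][c:2]1COC(=O)OC`

`C[N:8]=[N+:3]=[N-:7].COC(=O)OC[C:2]#[CH:9]>>COC(=O)OC[c:2]1[n:8](C)[n:3][n:7][cH:9]1`

The two reactions shown share their class: either one, taken from left to right as drawn, is a 1,3-dipolar cycloaddition of an azide to an alkyne.

The methoxymethyl member and the methyl member share one alkyne on the left-hand side: C9 is its terminal carbon and bears hydrogen, and C2 bears a methylene group that leads through oxygen to a methyl carbonate. They also share the azide chain N8, N3, N7, with N8 as the substituted end and N7 as the unsubstituted end. The right-hand side of each reaction is one molecule, a triazole, whose five-membered ring runs N8, N3, N7, C9, C2. Two new bonds stand in it that the left-hand side lacks: N8-C2 forms and N7-C9 forms. No pair of bonded atoms is parted. The triple bond C2-C9 is gone, and C2 and C9 remain neighbours in the ring; the cumulated double bonds of the azide chain are gone as well, with N3 joined to N8 and N7 in the ring. The one group that is changed is the group on N8: methoxymethyl in the methoxymethyl member, methyl in the methyl member. On the left-hand side it sits on N8, an atom whose bonds change, at the end of the azide chain. On the right-hand side it sits on that atom as a ring nitrogen, next to C2.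

Lower means more negative or less positive, and a lower member is named only where the two differ by more than 1.0 kcal/mol; the reaction energies compared are electronic ones, from the single level B3LYP-D3(BJ)/def2-SVP; the four numbers rest on the structures optimised in the gas phase; a reaction energy is, for both members, the difference between the separate, relaxed molecules of the two sides, left-hand side subtracted from right-hand side. In the gas phase the reaction energy of the methoxymethyl member is -80.6 kcal/mol and that of the methyl member -79.1 kcal/mol; the difference comes to 1.5 kcal/mol, and the lower value belongs to the methoxymethyl member. The methoxymethyl member's reaction energy in a conductor-like polarizable continuum model of acetonitrile amounts to -80.3 kcal/mol, the methyl member's to -79.7 kcal/mol: too close to call, the difference being 0.6 kcal/mol. The methyl member's reaction energy less the methoxymethyl member's equals the energy of an exchange on paper, in which the methyl member's reaction runs forwards and the methoxymethyl member's backwards. From the gas phase to the conductor-like model of acetonitrile, +0.3 kcal/mol is the shift of the methoxymethyl member's reaction energy and -0.6 kcal/mol that of the methyl member's; the difference between the two changes by 0.9 kcal/mol, from +1.5 kcal/mol to +0.6 kcal/mol. For 420 pairs from 327 reactions of the class, the median shift of a reaction energy is 1.2 kcal/mol in size, the median change of a difference 0.4 kcal/mol; eight in ten differences change by 1.0 kcal/mol or less; for the 264 pairs that can be ranked in the gas phase, the ranking in the conductor-like model of acetonitrile is the same in 215, reversed in 1 and too close to call in 48; that count includes this pair. On a further pair from this class, take the difference as it stands in the gas phase and use that value in the conductor-like model of acetonitrile: eight pairs out of ten stay within 1.0 kcal/mol; the ranking is kept in 215 of 264 ranked pairs; single reaction energies are shifted at least twice as much, 1.2 kcal/mol against 0.4 kcal/mol in the median; whether the continuum model is right in itself, these counts do not say. The rule, applied to this pair, misses by 0.9 kcal/mol, within the 1.0 kcal/mol allowed; the methoxymethyl member lies lower in the gas phase, while in the conductor-like model of acetonitrile no lower member can be named.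

How often such an estimate holds was counted on some computed cases of the class; for further cases it may hold less often.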